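`C[N:8]([CH2:1][CH:5]=[CH2:2])[C:4](c1ccccn1)=[CH2:7]>>C/[N:8]=[C:4](\c1ccccn1)[CH2:7][CH2:2][CH:5]=[CH2:1]`

`CCO[C:4]([N:8](C)[CH2:1][CH:5]=[CH2:2])=[CH2:7]>>CCO/[C:4](=[N:8]\C)[CH2:7][CH2:2][CH:5]=[CH2:1]`

Taken from left to right as drawn, the one reaction is a Claisen-type [3,3]-sigmatropic rearrangement of an allyl vinyl or allyl aryl ether, sulfide or amine and so is the other.

One group separates the two structures: the 2-pyridyl member has a 2-pyridyl ring on C4, and the ethoxy member has an ethoxy group there. The left-hand side of each reaction is a tertiary amine, with N8 joined to C1 of an allyl chain and to C4 of a vinyl unit ending in the methylene carbon C7. The right-hand side of each is an imine whose C4 carries a chain of C7, C2, C5 and C1, with C1 as the methylene end.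

In both reactions, the right-hand side has a new bond C7-C2, and the bond N8-C1 is lost. C4-N8 rises to a double bond and C1-C5 rises to a double bond, while C7-C4 drops to a single bond and C5-C2 drops to a single bond.

On both sides, the changed group stands directly on C4, an atom whose bonds change. In the ethoxy member, oxygen is the atom bonded to C4, and the ethyl part lies further off. In the 2-pyridyl member, a ring carbon next to the ring nitrogen is bonded to C4, and the remaining ring atoms lie further off.

Right-hand side less left-hand side, taken between the reactant and the product, each at its lowest located minimum: that is either member's reaction energy; the reaction energies compared are electronic ones, for the gas phase; the structures of reactants and products were optimised once, at B3LYP-D3(BJ)/def2-SVP, and both levels use them; which member has the lower, that is the more negative, reaction energy is said only for differences above 1.0 kcal/mol.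

The 2-pyridyl member has a reaction energy of -5.2 kcal/mol at B3LYP-D3(BJ)/def2-SVP, the ethoxy member one of -9.7 kcal/mol; the difference comes to 4.5 kcal/mol, and the lower value belongs to the ethoxy member.

The 2-pyridyl member's reaction energy at ωB97M-V/def2-TZVP amounts to -6.6 kcal/mol, the ethoxy member's to -11.4 kcal/mol: the ethoxy member is lower in reaction energy by 4.8 kcal/mol.

The difference, the ethoxy member's reaction energy less the 2-pyridyl member's, is what a formal exchange would cost or give: the ethoxy member's reaction forwards together with the 2-pyridyl member's backwards.

The step from B3LYP-D3(BJ)/def2-SVP to ωB97M-V/def2-TZVP changes the reaction energy of the 2-pyridyl member by -1.4 kcal/mol and that of the ethoxy member by -1.7 kcal/mol; with its sign, the difference is -4.5 kcal/mol before and -4.8 kcal/mol after the change, 0.3 kcal/mol apart.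

Within the class (1,459 counted pairs from 1,490 reactions), a pair's difference changes by a median of 0.7 kcal/mol, against 1.1 kcal/mol for a reaction energy alone, both as sizes; in eight pairs out of ten the change is 1.5 kcal/mol or less; for the 1,071 pairs that can be ranked at B3LYP-D3(BJ)/def2-SVP, the ranking at ωB97M-V/def2-TZVP is the same in 929, reversed in 1 and too close to call in 141; this pair is part of that count.

In the case of one more pair from this class, carry the difference at B3LYP-D3(BJ)/def2-SVP over unchanged; eight times out of ten the difference at ωB97M-V/def2-TZVP lies within 1.5 kcal/mol of that; the ranking is kept in 929 of 1,071 ranked pairs; one reaction energy alone shifts by 1.1 kcal/mol in the median, more than the 0.7 kcal/mol of a difference but short of double; the 1.5 kcal/mol reflects how the differences scatter, not how accurate either level is.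

Carried over unchanged, this pair's difference would be off by 0.3 kcal/mol, within the 1.5 kcal/mol allowed; the ethoxy member stays the lower member, at B3LYP-D3(BJ)/def2-SVP and at ωB97M-V/def2-TZVP.

How often such an estimate holds was counted on some computed cases of the class; for further cases it may hold less often.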